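I start with what is drawn. The reactant is `[CH2:6]=[C:8](/[CH:9]=[CH:5]\[CH3:7])c1cccc([N+](=O)[O-])c1`. C8 carries the nitrophenyl ring, the methylene end C6 and the chain carbon C9. The chain runs on from C9 through C5 to the methyl carbon C7, which bears H7. The product is `C=C/C=C(\C)c1cccc([N+](=O)[O-])c1`.

Now the bonds. H7-C7 breaks. H7-C6 forms. C7-C5 rises to a double bond. C5-C9 drops to a single bond. C9-C8 rises to a double bond. C8-C6 drops to a single bond. So one hydrogen crosses from one chain end to the other, and both double bonds move along.

What would one expect from this alone? The forecaster pictured a single cyclic transfer with the hydrogen shared between the two chain ends. It reasoned that the cis arrangement should let those ends meet with no prior isomerisation. The forecaster thought the climb would be costly because the conjugation should partly be lost during the transfer. The aryl group on C8 was expected to ease the climb a little. For the reaction energy, the forecaster reasoned that a trisubstituted aryl-conjugated alkene should outweigh the change of an internal alkene into a terminal one, so it expected a slightly more stable product.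

I need a convention: the level is ωB97M-V/def2-TZVP//B3LYP-D3(BJ)/def2-SVP in the gas phase and the energies are given in electronic energy, unless something else is named; a barrier is counted from the reactant at its lowest located minimum. The saddle point stands at a barrier in electronic energy above the reactant at its lowest located minimum at ωB97M-V/def2-TZVP//B3LYP-D3(BJ)/def2-SVP in the gas phase that comes to 36.8 kcal/mol. On that height, the blind forecast of 33.0 kcal/mol for the barrier in electronic energy above the reactant at its lowest located minimum at ωB97M-V/def2-TZVP//B3LYP-D3(BJ)/def2-SVP in the gas phase came out 3.8 kcal/mol too low. For the balance of the two sides I find a reaction energy in electronic energy between the separate, relaxed molecules of the two sides at ωB97M-V/def2-TZVP//B3LYP-D3(BJ)/def2-SVP in the gas phase that comes to -2.0 kcal/mol. The blind forecast of -3.0 kcal/mol for the reaction energy in electronic energy between the separate, relaxed molecules of the two sides at ωB97M-V/def2-TZVP//B3LYP-D3(BJ)/def2-SVP in the gas phase came out 1.0 kcal/mol too low, which counts as a hit.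

Now I change the kind of energy, one at a time. Zero-point energy comes next: going from electronic energy to electronic energy with zero-point energy at B3LYP-D3(BJ)/def2-SVP in the gas phase lowers the barrier, counted from the reactant at its lowest located minimum, by 2.6 kcal/mol. The enthalpy step follows: going from electronic energy to enthalpy at B3LYP-D3(BJ)/def2-SVP in the gas phase lowers the barrier, counted from the reactant at its lowest located minimum, by 3.3 kcal/mol. With harmonic entropy I get a barrier in free energy (harmonic, 1 atm) above the reactant at its lowest located minimum at ωB97M-V/def2-TZVP//B3LYP-D3(BJ)/def2-SVP in the gas phase that comes to 35.0 kcal/mol. The treatment after Grimme places each vibration's entropy between that of a harmonic oscillator and that of a free rotor, closer to the rotor the softer the vibration, while zero-point energy and enthalpy stay harmonic. That treatment yields a barrier in free energy (low modes after Grimme, 1 atm) above the reactant at its lowest located minimum at ωB97M-V/def2-TZVP//B3LYP-D3(BJ)/def2-SVP in the gas phase that comes to 34.7 kcal/mol. The standard state remains, and the harmonic value there is a barrier in free energy (harmonic, 1 M) above the reactant at its lowest located minimum at ωB97M-V/def2-TZVP//B3LYP-D3(BJ)/def2-SVP in the gas phase that comes to 35.0 kcal/mol.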